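Let us put the step on the board and read it as drawn: `C1CC([NH2+:4][BH3-:1])C1.O=[C:8]=[O:5]>>C1CC([NH:4][BH2:1])C1.O=[CH:8][OH:5]`. N4 carries the cyclobutyl ring, H4, one further hydrogen and the bond to B1, and it bears a formal positive charge. B1 carries H1 and two further hydrogens, and it bears a formal negative charge. In the partner, C8 sits between O5 and a second oxygen, with a double bond to each. On the right we find the former H1 on C8 and the former H4 on O5, while N4 and B1 stay joined. So H4-O5 and H1-C8 form, H4-N4 and B1-H1 break, and C8-O5 drops to a single bond.

As drawn, from left to right, this step is a transfer of two hydrogens from an amine borane to carbon dioxide.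

The forecaster reasoned that the negative charge on B1 would make H1 hydridic and that C8 would accept it. It reasoned that the positive charge on N4 would make H4 protic and that O5 would take it up. The forecaster argued that the cost would lie in bending the linear carbon dioxide and organising two hydrogens at once. It reasoned that removing hydrogen from the amine borane would be mildly downhill and that adding hydrogen to carbon dioxide would be close to thermoneutral. The forecaster concluded that the whole step would run downhill.

How high is the climb? Barriers are counted from the separated molecules; unless something else is named they are given in electronic energy, in the gas phase, at ωB97M-V/def2-TZVP//B3LYP-D3(BJ)/def2-SVP. The calculation gives a 22.3 kcal/mol barrier in electronic energy above the separated molecules at ωB97M-V/def2-TZVP//B3LYP-D3(BJ)/def2-SVP in the gas phase. On that barrier, the blind forecast of 25.0 kcal/mol for the barrier in electronic energy above the separated molecules at ωB97M-V/def2-TZVP//B3LYP-D3(BJ)/def2-SVP in the gas phase lies 2.7 kcal/mol over the calculated value.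

Now we keep the geometries and change only the level. On the geometries optimised at B3LYP-D3(BJ)/def2-SVP, the saddle point's and those of the minima on both sides, the barrier in electronic energy above the separated molecules in the gas phase comes to 15.1 kcal/mol at B3LYP-D3(BJ)/def2-SVP, 13.7 kcal/mol at PBE0-D3(BJ)/def2-SVP, 21.0 kcal/mol at ωB97X-D/6-311+G(d,p) and 22.3 kcal/mol at ωB97M-V/def2-TZVP. We take two of the shifts one at a time. In electronic energy in the gas phase, the change from B3LYP-D3(BJ)/def2-SVP to PBE0-D3(BJ)/def2-SVP//B3LYP-D3(BJ)/def2-SVP lowers the barrier, counted from the separated molecules, by 1.4 kcal/mol. In electronic energy in the gas phase, the change from B3LYP-D3(BJ)/def2-SVP to ωB97X-D/6-311+G(d,p)//B3LYP-D3(BJ)/def2-SVP raises the barrier, counted from the separated molecules, by 5.9 kcal/mol.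

Where does the step lead? The path closes with a reaction energy of 5.2 kcal/mol in electronic energy between the minima at the two ends of the path at ωB97M-V/def2-TZVP//B3LYP-D3(BJ)/def2-SVP in the gas phase. The geometry's own level has a reaction energy of 4.5 kcal/mol in electronic energy between the minima at the two ends of the path at B3LYP-D3(BJ)/def2-SVP in the gas phase. The calculation also holds a reaction energy of -0.4 kcal/mol in electronic energy between the separate, relaxed molecules of the two sides at ωB97M-V/def2-TZVP//B3LYP-D3(BJ)/def2-SVP in the gas phase. The blind forecast of -6.0 kcal/mol for the reaction energy in electronic energy between the separate, relaxed molecules of the two sides at ωB97M-V/def2-TZVP//B3LYP-D3(BJ)/def2-SVP in the gas phase lies 5.6 kcal/mol under the calculated value.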